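Notes to self, on one saddle point and the many numbers people call its barrier.

Start with the drawing: `[CH2:1]=[NH+:8][CH2-:5].CC(C)(C)O/[CH:7]=[CH:3]\C>>CC(C)(C)O[C@H:7]1[CH2:5][NH:8][CH2:1][C@H:3]1C`. On the left, N8 stands between two methylene ends, C1 and C5. N8 carries a hydrogen and the formal positive charge, C1 is double-bonded to N8, and C5 carries the formal negative charge. In the other partner, C7 and C3 share the double bond. C7 carries the tert-butoxy group through its oxygen, and C3 carries a methyl group. Two bonds form, C1-C3 and C5-C7. C1-N8 drops to a single bond, and C3-C7 drops to a single bond. The product ring has five atoms: C1, C3, C7, C5 and N8.

The step drawn here, read from left to right, is a 1,3-dipolar cycloaddition of an azomethine ylide to an alkene.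

The transition state here is endo, with the methyl group as reference, and its reacting atoms form a ring of five.

So, how high is the barrier? Does the number move with the kind of energy, and which way? Where does the step end up?

For these notes, unless the sentence names something else, read every energy as electronic energy at ωB97M-V/def2-TZVP on geometries from B3LYP-D3(BJ)/def2-SVP in the gas phase and every barrier as measured from the separated molecules. The bare saddle point comes out with a 5.1 kcal/mol barrier above the separated molecules, in electronic energy at ωB97M-V/def2-TZVP//B3LYP-D3(BJ)/def2-SVP in the gas phase.

Now walk through the kinds of energy. With zero-point energy included, the step has a 6.9 kcal/mol barrier above the separated molecules, in electronic energy with zero-point energy at ωB97M-V/def2-TZVP//B3LYP-D3(BJ)/def2-SVP in the gas phase. A look at the same correction on the geometry's own setup: going from electronic energy to electronic energy with zero-point energy at B3LYP-D3(BJ)/def2-SVP in the gas phase raises the barrier, counted from the separated molecules, by 1.8 kcal/mol.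

Enthalpy is the next stop, with a 6.0 kcal/mol barrier above the separated molecules, in enthalpy at ωB97M-V/def2-TZVP//B3LYP-D3(BJ)/def2-SVP in the gas phase. The matching comparison for this kind: going from electronic energy to enthalpy at B3LYP-D3(BJ)/def2-SVP in the gas phase moves the barrier, counted from the separated molecules, by 0.9 kcal/mol: the two values count as about the same.

Then the harmonic free energy, where the step has a 19.2 kcal/mol barrier above the separated molecules, in free energy (harmonic, 1 atm) at ωB97M-V/def2-TZVP//B3LYP-D3(BJ)/def2-SVP in the gas phase. On the geometry's own setup, going from electronic energy to free energy (harmonic, 1 atm) at B3LYP-D3(BJ)/def2-SVP in the gas phase raises the barrier, counted from the separated molecules, by 14.1 kcal/mol.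

The treatment of low modes after Grimme gives each vibration an entropy between that of a harmonic oscillator and that of a free rotor, closer to the rotor the softer the vibration, while zero-point energy and enthalpy stay harmonic. Under that treatment the step has a 19.5 kcal/mol barrier above the separated molecules, in free energy (low modes after Grimme, 1 atm) at ωB97M-V/def2-TZVP//B3LYP-D3(BJ)/def2-SVP in the gas phase.

The last switch is the standard state. The harmonic free energy there comes to a 17.3 kcal/mol barrier above the separated molecules, in free energy (harmonic, 1 M) at ωB97M-V/def2-TZVP//B3LYP-D3(BJ)/def2-SVP in the gas phase. With low modes after Grimme on that same standard state, the step has a 17.6 kcal/mol barrier above the separated molecules, in free energy (low modes after Grimme, 1 M) at ωB97M-V/def2-TZVP//B3LYP-D3(BJ)/def2-SVP in the gas phase.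

Now the end of the path. The step ends on a reaction energy of -50.9 kcal/mol between the minima at the two ends of the path, in electronic energy at B3LYP-D3(BJ)/def2-SVP in the gas phase. The path also carries a reaction energy of -61.5 kcal/mol between the minima at the two ends of the path, in electronic energy at ωB97M-V/def2-TZVP//B3LYP-D3(BJ)/def2-SVP in the gas phase.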